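Begin with the atoms that have to react. In `c1ccc([N+:6](=[CH2:2])[O-:4])cc1` the nitrogen N6 carries a phenyl ring, the methylene carbon C2 by a double bond and the oxygen O4 by a single bond. N6 bears a formal plus charge and O4 a formal minus charge. The reacting ends of this molecule are C2, with its two hydrogens, and O4, which is bonded to N6 alone. The phenyl ring stands on the atom between them and gets no new bond. In the alkyne `c1cncc([C:3]#[CH:7])c1` the triple bond joins C3 and C7. C3 carries the pyridine ring, and C7 carries a hydrogen.

Each of C2 and O4 has to bond to one carbon of the triple bond, and a ring of five atoms closes, made of N6, O4, C2, C3 and C7. There are two ways to pair them. On the substituted carbon at carbon path, drawn as `c1ccc([N+:6](=[CH2:2])[O-:4])cc1.c1cncc([C:3]#[CH:7])c1>>c1ccc([N:6]2[CH2:2][C:3](c3cccnc3)=[CH:7][O:4]2)cc1`, C2-C3 and O4-C7 form. The pyridine ring then stands on the ring carbon joined to C2, and C7, with its hydrogen, is joined to O4, as in `C1=C(c2cccnc2)CN(c2ccccc2)O1`. On the substituted carbon at oxygen path, drawn as `c1ccc([N+:6](=[CH2:2])[O-:4])cc1.c1cncc([C:3]#[CH:7])c1>>c1ccc([N:6]2[CH2:2][CH:7]=[C:3](c3cccnc3)[O:4]2)cc1`, C2-C7 and O4-C3 form. Here the pyridine ring stands on the ring carbon joined to O4, and C7 is joined to C2, as in `[CH:7]1=[C:3](c2cccnc2)[O:4][N:6](c2ccccc2)[CH2:2]1`. In both products C2-N6 drops to a single bond, C3 and C7 have a double bond between them, and the formal charges are gone.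

What do the new bonds look like at each transition state? How high is the barrier on each path? Which path comes out favoured, and by how much? How do the two products compare?

On both paths the reacting atoms form a ring of five atoms at the transition state. For how far each bond has come, the bond orders are of Wiberg's kind, in the IAO basis, at B3LYP-D3(BJ)/def2-SVP. Start with the path that joins the pyridine-bearing carbon to the methylene carbon. The optimised structure shows lengths of 2.26 Å for C2-C3 and 2.06 Å for O4-C7 at the transition state of the substituted carbon at carbon path. C2-C3 has made 30% of its change in bond order, and O4-C7 has made 30% of its change in bond order.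

Now take the path that joins the pyridine-bearing carbon to the oxygen. Its saddle point has lengths of 2.17 Å for C2-C7 and 2.29 Å for O4-C3 at the transition state of the substituted carbon at oxygen path. C2-C7 has made 34% of its change in bond order, and O4-C3 has made 22% of its change in bond order.

Next come the energies, and here the level is ωB97M-V/def2-TZVP//B3LYP-D3(BJ)/def2-SVP in the gas phase, energies are told in electronic energy and a barrier is measured from the separated molecules, save where something else is named. Both paths set out from the same two molecules, and each comes to a barrier of its own. In the calculation, going from the substituted carbon at carbon path to the substituted carbon at oxygen path lowers the barrier in electronic energy above the separated molecules at ωB97M-V/def2-TZVP//B3LYP-D3(BJ)/def2-SVP in the gas phase by 2.0 kcal/mol, from 10.5 kcal/mol to 8.5 kcal/mol. With both barriers in hand, the substituted carbon at oxygen path is favoured over the substituted carbon at carbon path, of the paths computed.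

How evenly do the two new bonds grow on the path that puts the pyridine-bearing carbon on the methylene carbon? Computed progress gives the answer: O4-C7 and C2-C3 are about equally far along at the transition state of the substituted carbon at carbon path. And where do the saddle points stand between the starting molecules and the rings? Here the transition state is early in both paths.

Now the two ring products. For these, the reaction energy in electronic energy between the separate, relaxed molecules of the two sides at ωB97M-V/def2-TZVP//B3LYP-D3(BJ)/def2-SVP in the gas phase on the substituted carbon at oxygen path, -54.3 kcal/mol, is lower than that on the substituted carbon at carbon path, -53.0 kcal/mol.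

How does the gap in barriers look with the method that gave the geometries? The calculation has it that the barrier in electronic energy above the separated molecules at B3LYP-D3(BJ)/def2-SVP in the gas phase on the substituted carbon at carbon path, 5.7 kcal/mol, is higher than that on the substituted carbon at oxygen path, 3.1 kcal/mol.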